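How high is the barrier when these two molecules meet, and where does the step end?

The reaction as drawn, for reference: `c12c(nc(C(C)(C)C)n1c(=O)n(C[CH:2]=[CH2:5])nc2)C.C1(CCCCC1)[C:8]#[N+:4][O-:9]>>n1cc2c(nc(n2c(=O)n1C[C@H:2]1[CH2:5][C:8](=[N:4][O:9]1)C1CCCCC1)C(C)(C)C)C`.

This is a cycloaddition of a nitrile oxide to a terminal alkene.

Reading the left side. In the substrate the double bond is C5-C2. C5 is the terminal methylene end and carries two hydrogens and nothing else. C2 carries one hydrogen and a methylene linker, and that linker runs to a ring nitrogen of the fused bicyclic core. The methyl group, the tert-butyl group and the ring carbonyl all sit on that core. In the cyclohexyl nitrile oxide, C8 bears the cyclohexyl ring and is triple-bonded to N4. N4 has a formal plus charge and O9 a formal minus charge.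

Now the right side. Two bonds form: C5-C8 and C2-O9. C5-C2 becomes a single bond. C8-N4 is drawn triple on the left and double on the right. N4-O9 is drawn single on both sides. The formal charges are gone from the product, which holds a new five-membered ring with the cyclohexyl group on it. The neural network potential OrbMol v2 produced geometries and energies. The potential stands in for ωB97M-V/def2-TZVPD. A small network taught on similar steps at the potential's target DFT level corrected both geometries and energies.

So, for the saddle point: how long are the two forming bonds? The saddle point shows lengths of 2.15 Å for C5-C8 and 2.26 Å for C2-O9. The finished ring has C5-C8 at 1.51 Å at the end of the path and C2-O9 measuring 1.44 Å at the end of the path.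

Next, the bonding in that same picture. Convention, for later me: GFN2-xTB provided charges and Wiberg bond orders. What does each forming bond carry at the saddle point? I note C5-C8 with a bond order of 0.28 at the transition state and C2-O9 with a bond order of 0.20. And the bonds of the reactants that lose order? The alkene bond stands at C5-C2 with a bond order of 1.68 in the transition structure. In the nitrile oxide part I have C8-N4 with a bond order of 2.11 and N4-O9 with a bond order of 1.36.

Now the energy.

For all energies here, barriers count from the separated molecules, as gas-phase electronic energy.

How high, then? The calculation shows a 10.1 kcal/mol barrier. And the balance between the two sides? For the whole step I write down a -53.3 kcal/mol reaction energy between the separated, relaxed molecules of the two sides. The barrier comes from a single initial conformer.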